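Problem. Two molecules, `O=CCO` and `CC(N)=O`, combine to one product in the reaction `O=[CH:5][CH2:6]O.C[C:2](N)=[O:9]>>C[C@:2](N)([O:9][CH:5]=O)[CH2:6]O`. On the convention: barriers are counted from the separate reactants, each as the data set optimised it on its own; unless something else is named they are given in electronic energy, in the gas phase, at B3LYP-D3/TZVP. The RGD1 data set gives the energies, at B3LYP-D3/TZVP; ours, on the set's geometries, are the bond orders and charges, at B3LYP-D3(BJ)/def2-SVP; the set assigned the saddle point to this reaction with a trained classifier, and it reports no path followed from it at a DFT level. How high is the barrier, and what are the distances C6-C2, C5-O9 and C6-C5 at the transition state?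

Solution. What has to be known before any number makes sense? The bonds that change. In the reactant `O=[CH:5][CH2:6]O`, the aldehyde carbon C5 is bonded to the methylene carbon C6, which bears a hydroxyl group. In `C[C:2](N)=[O:9]`, the carbonyl carbon C2 bears a methyl group, an amino group and the doubly bonded oxygen O9. In the product `C[C@:2](N)([O:9][CH:5]=O)[CH2:6]O`, C2 has four single bonds, one of them to C6, and O9 sits between C2 and C5 as the oxygen of a formate ester. So C6-C2 forms, C5-O9 forms, C6-C5 breaks, and C2-O9 drops to a single bond. The hydroxymethyl group is bonded to C5 in the reactant and to C2 in the product.

What kind of transition state does that give? The four atoms C2, O9, C5 and C6 are joined by these four bonds, so the reacting atoms close a ring of four.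

Where do the three forming and breaking bonds stand in that ring? The saddle point shows 2.27 Å for C6-C2 and 1.54 Å for C5-O9 and 2.08 Å for C6-C5 at the transition state.

Distances alone do not say what share of its change each bond has made, and a measure has to be fixed for that: the charges are IAO charges and the bond orders are of Wiberg's kind, in the IAO basis, at B3LYP-D3(BJ)/def2-SVP on the data set's geometries. Which of the two new bonds has come further? On these two, the bond order of C5-O9 at the transition state, 0.69, is larger than that of C6-C2, 0.27. Counted as shares, C5-O9 has made 62% of its change in bond order at the transition state, and C6-C2 has made 29% of its change in bond order. What of the breaking bond? The calculation gives a C6-C5 bond order of 0.40, and C6-C5 has made 60% of its change in bond order. And the carbonyl bond of the amide? The calculation gives a C2-O9 bond order of 1.10. Where does the saddle point then lie between the two sides? By the average, the three forming and breaking bonds have made 50% of their change in bond order on average, and the transition state is central.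

How high is the climb to this four-membered ring? The calculation gives a barrier in electronic energy at B3LYP-D3/TZVP in the gas phase (above the separate reactants, each as the data set optimised it on its own) that comes to 63.5 kcal/mol. How do the two sides compare in energy? The calculation gives a reaction energy of -5.0 kcal/mol in electronic energy at B3LYP-D3/TZVP in the gas phase (between the molecules of the two sides, each as the data set optimised it on its own). For the way back, the calculation gives a reverse barrier of 68.5 kcal/mol in electronic energy at B3LYP-D3/TZVP in the gas phase (above the product as the data set optimised it on its own).

The answer: a barrier of 63.5 kcal/mol in electronic energy at B3LYP-D3/TZVP in the gas phase (above the separate reactants, each as the data set optimised it on its own); C6-C2 at 2.27 Å and C5-O9 at 1.54 Å and C6-C5 at 2.08 Å at the transition state.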